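In the drawing of `COC(=O)[C:9]1=[C:7](c2ccc([N+](=O)[O-])cc2)[O:8][C:1](=[O:6])[C:5]1=[O:10]>>COC(=O)[C:9]([C:7](c1ccc([N+](=O)[O-])cc1)=[O:8])=[C:5]=[O:10].[C-:1]#[O+:6]`, the methyl ester group sits on C9 and the para-nitrophenyl ring sits on C7. C5, next to C9, carries its carbonyl oxygen O10, and C1 carries its carbonyl oxygen O6 and the ring oxygen O8. The step drawn here, read from left to right, is a loss of carbon monoxide from a furan-2,3-dione to an alpha-oxoketene. The reactant, `COC(=O)[C:9]1=[C:7](c2ccc([N+](=O)[O-])cc2)[O:8][C:1](=[O:6])[C:5]1=[O:10]`, is a five-membered ring, read around as C9, C7, O8, C1, C5 and back to C9. C9-C7 is the one carbon-carbon double bond in that ring. C1 is an ester-type carbonyl carbon inside the ring, bonded to O8 and to C5, and C5 is a ketone-type carbonyl carbon between C1 and C9. The para-nitrophenyl ring stays on C7 and the methyl ester group stays on C9 on both sides of the arrow. Two ring bonds break, O8-C1 and C1-C5, and these are the two that tie C1 to the ring. No new connection between atoms is drawn; every other change is one of bond order. C1 leaves with O6 alone, and C1-O6 rises to a triple bond in carbon monoxide, `[C-]#[O+]`. The ring is open in the other product, `COC(=O)[C:9](=[C:5]=[O:10])[C:7](=[O:8])c1ccc([N+](=O)[O-])cc1`, a chain of C7, C9 and C5 with O8 on one end and O10 on the other. O8-C7 rises to a double bond, which gives a ketone on C7 beside the aryl ring. C9-C7 drops to a single bond. C5-C9 rises to a double bond, and C5 is now the ketene carbon, double-bonded to C9 and to O10. C5-O10 is drawn double on both sides of the arrow. Gas phase, electronic energies, barriers from the reactant at its lowest located minimum; the geometries come from B3LYP-D3(BJ)/def2-SVP. This step's barrier reads 29.4 kcal/mol at B3LYP-D3(BJ)/def2-SVP and 26.6 kcal/mol at ωB97M-V/def2-TZVP, a move by -2.8 kcal/mol. The 219 steps of its class computed alike show -0.5 kcal/mol in the median for that change, eight of ten between -2.4 kcal/mol and +0.3 kcal/mol: this step lies under the lower end of that span. Between B3LYP-D3(BJ)/def2-SVP and ωB97M-V/def2-TZVP the class's median move is small, -0.5 kcal/mol: on a next step of this class computed alike it is the allowance that counts: 1.9 kcal/mol around the barrier at B3LYP-D3(BJ)/def2-SVP with the median added, as in eight of ten or more of these steps. This step's own sum, 28.9 kcal/mol, misses its barrier at ωB97M-V/def2-TZVP by 2.3 kcal/mol: more than the allowance.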